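Start with what the drawing shows at the reacting atoms: in `C[C@:9]1(c2cc(F)cc(F)c2)[CH:6]=[CH:7][O:4]1`, C9 bears a methyl group and a phenyl ring with a fluorine at each meta position, and C6 and C7 each bear one hydrogen. The whole step as drawn is `C[C@:9]1(c2cc(F)cc(F)c2)[CH:6]=[CH:7][O:4]1>>C/[C:9](c1cc(F)cc(F)c1)=[CH:6]/[CH:7]=[O:4]`. As drawn, from left to right, this step is a four-electron ring opening of a 2H-oxete. The left-hand molecule is a four-membered ring made of O4, C7, C6 and C9, with its double bond between C6 and C7 and with C9 as its stereocentre. The right-hand molecule, `C/[C:9](c1cc(F)cc(F)c1)=[CH:6]/[CH:7]=[O:4]`, is an open chain: an unsaturated aldehyde with C7 as the aldehyde carbon and O4 as its oxygen. One bond goes: O4-C9 breaks, and the four-membered ring is gone with it. On the right, no pair of atoms is bonded that was apart on the left; what is new there is a change of order between atoms already joined. C6-C9 rises to a double bond. O4-C7 rises to a double bond. C7-C6 drops to a single bond. O4 ends with one bonded neighbour in place of two, and C9 with three in place of four. The stereocentre at C9 is lost, and the new double bond between C9 and C6 is drawn with the methyl group trans to C7 and the fluorinated ring cis to it. The class is one in which one molecule becomes another; each reaction energy is the difference between the reactant and the product, each at its lowest located minimum: what the product side has, less what the reactant side has; the level is B3LYP-D3(BJ)/def2-SVP in the gas phase, for geometries and harmonic frequencies too. In electronic energy the reaction energy is -27.6 kcal/mol, with zero-point energy -28.0 kcal/mol: this step's correction comes to -0.4 kcal/mol. The correction is a change in zero-point energy, the energy that every vibration keeps even at absolute zero: no molecule is gained or lost here, so the correction reflects stiffer or softer vibrations, not more or fewer of them. Across all classes, over 14,077 computed steps in which one molecule becomes another (none larger than 26 non-hydrogen atoms), 0.0 kcal/mol is the median correction, and from -0.9 kcal/mol to +1.8 kcal/mol lie four in five; without a class to go by, the estimate is the electronic reaction energy itself, give or take 1.8 kcal/mol. Narrowed to this class (319 counted steps) the median correction is -0.5 kcal/mol and four in five fall between -0.9 kcal/mol and -0.2 kcal/mol; this step lies inside that range. Knowing the class sharpens the estimate: take 0.5 kcal/mol off the electronic reaction energy of a further step to reach the one with zero-point energy, margin 0.4 kcal/mol (how far that range reaches from its median); what the margin covers is the correction's spread, not the error of a reaction energy. This step by the coarser rule: -27.6 kcal/mol unchanged, against -28.0 kcal/mol from the calculation, a gap of 0.4 kcal/mol, inside that rule's margin of 1.8 kcal/mol. By the class's rule the estimate is -27.6 kcal/mol less 0.5 kcal/mol, or -28.1 kcal/mol: a gap of 0.1 kcal/mol to the computed -28.0 kcal/mol, inside that rule's margin of 0.4 kcal/mol; here the class's rule comes nearer.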